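`C[N:6]1[C:7](=[O:1])[C:9](=O)[C:2](Cl)=[C:3]1c1c(F)c(F)c(F)c(F)c1F>>C/[N:6]=[C:3](\c1c(F)c(F)c(F)c(F)c1F)[C:2](Cl)=[C:9]=O.[C-:7]#[O+:1]`

`C[N:6]1[C:7](=[O:1])[C:9](=O)[C:2](Cl)=[C:3]1c1cccnc1>>C/[N:6]=[C:3](\c1cccnc1)[C:2](Cl)=[C:9]=O.[C-:7]#[O+:1]`

Taken from left to right as drawn, each of the two reactions is a loss of carbon monoxide from a pyrrole-2,3-dione to an imidoylketene.

Common to the pentafluorophenyl member and the 3-pyridyl member is the core that reacts. On the left-hand side of each stands one molecule, a five-membered ring of N6, C7, C9, C2 and C3, with a methyl group on N6, the carbonyl oxygen O1 on C7, a second carbonyl oxygen on C9 and chlorine on C2. On the right-hand side of each stand two molecules: an open chain and carbon monoxide, which consists of C7 and O1. Two bonds break, N6-C7 and C7-C9, and with them the ring is gone. C7-O1 is a double bond on the left and a triple bond on the right. In the open chain, N6-C3 rises to a double bond and C9-C2 rises to a double bond, while C2-C3 drops to a single bond. The one group that is changed is the aryl ring: a pentafluorophenyl group in the pentafluorophenyl member, a 3-pyridyl group in the 3-pyridyl member. On both sides of each reaction it is bonded directly to C3, an atom whose bonds to N6 and C2 change. The fluorine atoms of the one group and the ring nitrogen of the other sit further off.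

Either member's reaction energy is a difference between the separate, relaxed molecules of the two sides: right-hand side less left-hand side; lower means further towards the negative; at 1.0 kcal/mol or less apart, two reaction energies are too close to call; reactants and products keep their gas-phase structures, and the solvent model is applied to these in a single-point calculation; what is compared throughout is the electronic reaction energy at B3LYP-D3(BJ)/def2-SVP.

The reaction energies in the gas phase are 43.8 kcal/mol (the pentafluorophenyl member) and 46.4 kcal/mol (the 3-pyridyl member): a difference of 2.6 kcal/mol, and the pentafluorophenyl member lies lower.

Taken in a conductor-like polarizable continuum model of toluene, the reaction energy is 46.1 kcal/mol in the pentafluorophenyl member's case and 48.8 kcal/mol in the 3-pyridyl member's, so that the pentafluorophenyl member lies 2.7 kcal/mol lower.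

Subtracting the pentafluorophenyl member's reaction energy from the 3-pyridyl member's gives the energy of a formal exchange: the 3-pyridyl member's reaction forwards, the pentafluorophenyl member's backwards.

Putting the conductor-like model of toluene in place of the gas phase shifts the pentafluorophenyl member's reaction energy by +2.3 kcal/mol and the 3-pyridyl member's by +2.4 kcal/mol; the difference reads +2.6 kcal/mol in the gas phase and +2.7 kcal/mol in the conductor-like model of toluene and so changes by 0.1 kcal/mol.

The count for this class covers 252 pairs built from 158 reactions: a reaction energy shifts by 2.4 kcal/mol in the median, a difference by 0.4 kcal/mol (sizes only); eight in ten differences change by 0.8 kcal/mol at most; 196 pairs can be ranked in the gas phase, and in the conductor-like model of toluene the ranking is unchanged in 182, reversed in none and lost, as too close, in 14; this pair was itself counted for the class.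

Looking ahead to the next pair of this class, take the difference as it stands in the gas phase and use that value in the conductor-like model of toluene: eight pairs out of ten stay within 0.8 kcal/mol; in 182 of the 196 ranked pairs the lower member stays the same; single reaction energies are shifted at least twice as much, 2.4 kcal/mol against 0.4 kcal/mol in the median; the counts compare one setting with the other and give no verdict on the continuum model.

For this pair the rule is off by 0.1 kcal/mol, a miss within the 0.8 kcal/mol that covers eight pairs in ten; in the gas phase as in the conductor-like model of toluene, the lower reaction energy belongs to the pentafluorophenyl member.

How often such an estimate holds was counted on some computed cases of the class; for further cases it may hold less often.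

The gas-phase reaction energies are better taken from ωB97M-V/def2-TZVP, which on the same geometries gives +33.5 kcal/mol for the pentafluorophenyl member and +35.9 kcal/mol for the 3-pyridyl member.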